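`[CH:1]#[CH:2].FC(F)[S:4][OH:9]>>FC(F)[S@@:4]([CH:2]=[CH2:1])=[O:9]`

`[CH:1]#[CH:2].c1cncc([S:4][OH:9])c1>>c1cncc([S@:4]([CH:2]=[CH2:1])=[O:9])c1`

The two reactions drawn here belong to one class: read from left to right, each is a syn addition of a sulfenic acid to an alkyne over five centres, giving the vinyl sulfoxide.

What stays the same in both reactions is the alkyne and the reacting core. The alkyne is acetylene, with C1 and C2 joined by a triple bond and one hydrogen on each carbon. The partner has a sulfur, S4, that carries a hydroxyl group, O9 with its hydrogen H9, and one further group. Two bonds form and one breaks: C1-H9 and C2-S4 form, and O9-H9 breaks. H9 thus passes from O9 to C1, while S4 attaches to the other alkyne carbon. C1-C2, a triple bond in acetylene, is a double bond in the product. O9 stays on S4 and becomes the sulfoxide oxygen, with S4-O9 going from a single to a double bond as drawn. The one change between the reactions is the group on S4. In the difluoromethyl member it is a carbon bearing two fluorines and a hydrogen. In the 3-pyridyl member it is a pyridine ring, joined through a ring carbon with one carbon between that point and the ring nitrogen. Either way, the group sits directly on S4, an atom that takes on a new bond. Each product is a vinyl sulfoxide: S4 holds its group, O9 and a vinyl group through C2, with C1 as the methylene end.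

The barriers are given in electronic energy, in the gas phase; the geometries come from B3LYP-D3(BJ)/def2-SVP for both levels; both members' barriers are counted from the separated molecules; a gap is called only where it is larger than 1.0 kcal/mol.

At M06-2X/def2-TZVP the barrier is 15.7 kcal/mol for the difluoromethyl member and 14.1 kcal/mol for the 3-pyridyl member, a gap of 1.6 kcal/mol with the 3-pyridyl member as the lower.

At ωB97M-V/def2-TZVP one finds a barrier of 15.4 kcal/mol for the difluoromethyl member and of 13.5 kcal/mol for the 3-pyridyl member; the 3-pyridyl member's is the lower by 1.9 kcal/mol.

The change from M06-2X/def2-TZVP to ωB97M-V/def2-TZVP moves the difluoromethyl member's barrier by -0.3 kcal/mol and the 3-pyridyl member's by -0.6 kcal/mol; the gap, the 3-pyridyl member's barrier less the difluoromethyl member's, goes from -1.6 kcal/mol to -1.9 kcal/mol: a move of 0.3 kcal/mol.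

Among 279 counted pairs that 200 reactions of the class form, a gap moves by 0.2 kcal/mol in the median where a barrier moves by 0.7 kcal/mol (sizes alone), and by 0.5 kcal/mol or less in eight pairs of ten; where the gap is called at M06-2X/def2-TZVP, in 136 pairs, the order holds at ωB97M-V/def2-TZVP in 125, turns in none and is too close to call in 11; this pair is among those counted.

Turning to a further pair of the class, take the gap at M06-2X/def2-TZVP as the estimate of the gap at ωB97M-V/def2-TZVP, usually to within 0.5 kcal/mol; a single barrier is another matter: its median move, 0.7 kcal/mol, is at least twice the gap's, 0.2 kcal/mol; none of these numbers says how accurate either level is.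

With 0.3 kcal/mol, the move of this pair's gap lies within the allowance of 0.5 kcal/mol; the pair's order holds: the 3-pyridyl member has the lower barrier at M06-2X/def2-TZVP and at ωB97M-V/def2-TZVP.

How often such an estimate holds was counted on some computed cases of the class; for further cases it may hold less often.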